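Right, structures first, and I take them one atom at a time. The step as drawn is `FC[CH:4]=[O+:5][BH3-:8]>>FC[CH2:4][O:5][BH2:8]`.

On the left, C4 carries one hydrogen of its own. Next to C4 sits a methylene carbon with the fluorine on it. C4 is joined to O5 by a double bond, and O5 bears the formal plus charge. O5 is also joined to B8. B8 bears the formal minus charge and holds three hydrogens, and H8 is one of those three. On the right, C4 holds two hydrogens, the former H8 among them. B8 keeps two hydrogens, and both formal charges are gone. The fluorine and its carbon take part in neither the bond that forms nor the bond that breaks.

The step drawn here, read from left to right, is a hydride shift from boron to carbon in the Lewis adduct of a borane and a carbonyl compound.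

I commit to the list now. H8-C4 is the bond that forms. B8-H8 is the bond that breaks. C4-O5 drops to a single bond. B8-O5 is drawn as a single line on both sides. B8 and C4 are both joined to O5, so H8 moves between two neighbours of O5.

I fix my terms before I touch any number. The level is B3LYP-D3(BJ)/def2-SVP in the gas phase and the energies are given in electronic energy, unless something else is named; a barrier is counted from the minimum at the reactant end of the path. For the bonds, charges are IAO charges and bond orders are Wiberg bond orders in the IAO basis. Along the path the bonds change in one stage.

Where does the transition state lie? The transition state comes at 8% of the stretch of the path in which the bonds change. How far have the bond changes come there? Judged by how far the bond changes have come at the transition state, 9% on average (under 40% early, over 60% late), the transition state is early; the per cent of the stretch says where it lies on the way, which is another measure.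

How high is that transition state? The calculation gives a 14.1 kcal/mol barrier in electronic energy above the minimum at the reactant end of the path at B3LYP-D3(BJ)/def2-SVP in the gas phase. Beside it stands a 12.6 kcal/mol barrier in electronic energy above the minimum at the reactant end of the path at ωB97M-V/def2-TZVP//B3LYP-D3(BJ)/def2-SVP in the gas phase.

Now I walk on along the path and keep my eye on H8. Where does H8 stand between B8 and C4 once the path has passed the transition state? At 26% of the stretch of the path in which the bonds change the electronic energy at B3LYP-D3(BJ)/def2-SVP in the gas phase is 12.5 kcal/mol above the minimum at the reactant end of the path, with H8-C4 at 1.84 Å (bond order 0.17), B8-H8 at 1.28 Å (0.73).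

I stay with the same atoms. What do H8-C4 and B8-H8 look like as I go on along the stretch? At 99% of that stretch the energy is -20.0 kcal/mol, with H8-C4 at 1.12 Å (bond order 0.88), B8-H8 at 2.03 Å (0.04).

The point at 99% of that stretch is not the path's end: its energy stands 22.3 kcal/mol above the minimum at the product end of the path. The drawn step comes to a -42.3 kcal/mol reaction energy in electronic energy between the minima at the two ends of the path at B3LYP-D3(BJ)/def2-SVP in the gas phase.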